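We begin at the reactant end of the path, with the two molecules as drawn on the board: `CCC(=O)/[CH:8]=[S+:1]/[O-:2].COC(=O)C[C:9]#[CH:5]>>CCC(=O)[C@@H:8]1[S:1][O:2][C:9](CC(=O)OC)=[CH:5]1`.

As drawn, from left to right, this step is a 1,3-dipolar cycloaddition of a sulfine (a thiocarbonyl oxide) to an alkyne. This sulfine has two forms, and this step starts from the one with the larger group on carbon across from the oxygen; its barrier and reaction energy count from that form alone.

Let us read the left side of the arrow slowly. In `CCC(=O)/[CH:8]=[S+:1]/[O-:2]` the carbon C8 carries one hydrogen and a carbonyl group, and that carbonyl group ends in an ethyl group. C8 is doubly bonded to S1, which bears the formal positive charge, and S1 is joined to O2, which bears the formal negative charge. The three atoms C8, S1 and O2 make a chain, with the charges sitting on S1 and O2. In `COC(=O)C[C:9]#[CH:5]` the triple bond joins C9 and C5. C5 carries a hydrogen, and C9 carries a methylene group that leads on to the methyl ester group.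

Now the right side of the arrow. The molecule `CCC(=O)[C@@H:8]1[S:1][O:2][C:9](CC(=O)OC)=[CH:5]1` has a ring of five members, with sulfur and oxygen adjacent. Walking round that ring we meet C8, S1, O2, C9 and C5, and C5 is joined back to C8. Two bonds form, then: C8-C5 and O2-C9. Each alkyne carbon takes one new bond, and the outer atoms of the chain supply the other ends. In the drawing, C8-S1 drops to a single bond, C5-C9 goes from triple to double, and the formal charges on S1 and O2 are gone. The ethyl end of the carbonyl group and the methyl ester group are drawn alike on both sides.

We need two conventions on the board. For the bonds, bond orders are Wiberg bond orders in the IAO basis. For the energies, the level is B3LYP-D3(BJ)/def2-SVP in the gas phase, the energies are given in electronic energy and a barrier is counted from the complex of the two partners, unless something else is named.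

Now we move along the path and keep our eyes on the atoms of the two new bonds, C8 and C5, O2 and C9. The point at 24% of the stretch of the path in which the bonds change has an electronic energy at B3LYP-D3(BJ)/def2-SVP in the gas phase of 19.0 kcal/mol above the complex of the two partners, with 2.28 Å for C8-C5 (bond order 0.22), 2.34 Å for O2-C9 (0.15).

Where does the transition state lie? The transition state is reached at 36% of the stretch of the path in which the bonds change.

How high does it stand? The calculation gives a barrier that comes to 21.0 kcal/mol above the complex of the two partners, in electronic energy at B3LYP-D3(BJ)/def2-SVP in the gas phase. Beside it stands a barrier that comes to 27.5 kcal/mol above the complex of the two partners, in electronic energy at ωB97M-V/def2-TZVP//B3LYP-D3(BJ)/def2-SVP in the gas phase.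

How far have the two forming bonds come at the transition state? The two forming bonds have made 32% of their change in bond order at the transition state, on average: by that measure (under 40% early, over 60% late) it is early; where it lies on the way, in per cent of the stretch, is another measure. The path runs in one stage.

Once more we turn to C8-C5 and O2-C9: the point at 52% of the stretch of the path in which the bonds change has an electronic energy at B3LYP-D3(BJ)/def2-SVP in the gas phase of 15.7 kcal/mol above the complex of the two partners, with 1.93 Å for C8-C5 (bond order 0.65), 2.06 Å for O2-C9 (0.48).

The point at 52% of that stretch is not the path's end: its energy stands 70.7 kcal/mol above the minimum at the product end of the path. For this step we write down a -55.0 kcal/mol reaction energy between the minima at the two ends of the path, in electronic energy at B3LYP-D3(BJ)/def2-SVP in the gas phase. A basis as small as def2-SVP describes oxidised sulfur poorly. With the geometries unchanged, a better level, ωB97M-V/def2-TZVP, gives this step a reaction energy of -48.0 kcal/mol.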